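Difluoromethyl member: `C[BH-:9](C)[N+:2](C(F)F)=[C:6](C)C>>C[B:9](C)[N:2](C(F)F)[CH:6](C)C`
Acetoxymethyl member: `CC(=O)OC[N+:2]([BH-:9](C)C)=[C:6](C)C>>CC(=O)OC[N:2]([B:9](C)C)[CH:6](C)C`

One class holds both reactions shown: taken from left to right as drawn, either one is a hydride shift from boron to carbon in the Lewis adduct of a borane and an imine.

One swap separates these two: the group on N2 is difluoromethyl in the difluoromethyl member and acetoxymethyl in the acetoxymethyl member. Everything else in the drawings is identical, so the rest of these notes on the structures covers both. Left-hand side: one molecule, with a formal positive charge on N2 and a formal negative charge on B9. B9 carries H9 and two methyl groups and is bonded to N2, and N2 is doubly bonded to C6, which has two methyl groups of its own. Right-hand side: again one molecule, now with no formal charges. H9-C6 is the new bond, and C6 is the central carbon of an isopropyl group on N2. B9-H9 is gone, which leaves B9 with three neighbours. C6-N2 drops to a single bond. Now the group itself. On both sides it stays on N2, which is an atom whose bonds change, and it sits next to both C6 and B9. In the difluoromethyl member, N2 holds a carbon bearing two fluorines and a hydrogen. In the acetoxymethyl member, N2 holds a methylene carbon, and the ester group hangs from that carbon through its oxygen, further off from the changing bonds.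

The same structures, those optimised in the gas phase, are used in both media; for both members the reaction energy is taken between the reactant and the product, each at its lowest located minimum, right-hand side less left-hand side; which member has the lower, that is the more negative, reaction energy is said only for differences above 1.0 kcal/mol; the level B3LYP-D3(BJ)/def2-SVP and electronic energy are common to the four reaction energies. The difluoromethyl member has a reaction energy of -36.3 kcal/mol in the gas phase, the acetoxymethyl member one of -32.4 kcal/mol; the difference comes to 3.9 kcal/mol, and the lower value belongs to the difluoromethyl member. For the reaction energy in a conductor-like polarizable continuum model of toluene the calculation returns -34.2 kcal/mol for the difluoromethyl member and -30.1 kcal/mol for the acetoxymethyl member; the difluoromethyl member's reaction energy is the lower of the two, by 4.1 kcal/mol. The difference, the acetoxymethyl member's reaction energy less the difluoromethyl member's, is itself a reaction energy: that of a formal exchange, the acetoxymethyl member's reaction run forwards and the difluoromethyl member's run backwards. The shifts from the gas phase to the conductor-like model of toluene are +2.1 kcal/mol (the difluoromethyl member) and +2.3 kcal/mol (the acetoxymethyl member); the difference between the two changes by 0.2 kcal/mol, from +3.9 kcal/mol to +4.1 kcal/mol. For this class the count runs over 130 pairs, which draw on 95 reactions: the median shift of a reaction energy is 3.2 kcal/mol in size, the median change of a difference 0.3 kcal/mol; eight in ten differences change by 0.5 kcal/mol or less; 86 pairs can be ranked in the gas phase, and in the conductor-like model of toluene the ranking is unchanged in 78, reversed in none and lost, as too close, in 8; the pairs counted for the class include this pair. In the case of one more pair from this class, take the difference in the conductor-like model of toluene to be its value in the gas phase: within 0.5 kcal/mol of that value eight times out of ten; the lower member stays the lower in 78 of 86 pairs that can be ranked; a difference changes by 0.3 kcal/mol in the median, a reaction energy on its own shifts by 3.2 kcal/mol: at least twice as much; whether the continuum model is right in itself, these counts do not say. This pair's own difference changes by 0.2 kcal/mol between the two settings, within the rule's 0.5 kcal/mol; and the difluoromethyl member keeps the lower reaction energy from the gas phase to the conductor-like model of toluene.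

How often such an estimate holds was counted on some computed cases of the class; for further cases it may hold less often.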